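Bonds to make and bonds to break, by atom label, come straight off this drawing: `CC(C)C[C:6]1=[CH:3][C@H:4](C)[N:2]=[N:9][CH2:8]1>>CC(C)C[C:6](/[CH:3]=[CH:4]/C)=[CH2:8].[N:2]#[N:9]`.

As drawn, from left to right, this step is a retro-Diels-Alder loss of dinitrogen from a 3,6-dihydropyridazine to a diene.

Two bonds break, C4-N2 and C8-N9, and no bond joins two atoms that were unconnected on the left. The starting material is a six-membered ring of four carbons and two nitrogens. C4 carries a methyl group and one hydrogen, and it is the one stereocentre in the drawing. C8 is a ring methylene with two hydrogens, C3 carries one hydrogen, and C6 carries an isobutyl group. Two molecules stand on the right. One is dinitrogen, made of N2 and N9 alone: the double bond N9-N2 of the ring rises to a triple bond. The other is an open-chain diene. In it, C3-C6 drops to a single bond, C4-C3 rises to a double bond, drawn trans, and C6-C8 rises to a double bond, with C8 now a methylene end. On the right, C4 is an alkene carbon, and the stereocentre of the left side is gone.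

By reaction energy is meant the difference between the separate, relaxed molecules of the two sides; one set of geometries, optimised at B3LYP-D3(BJ)/def2-SVP, serves both levels; the comparison is of electronic energies in the gas phase.

The reaction energy of this step is -34.8 kcal/mol at B3LYP/def2-SVP, -30.9 kcal/mol at B3LYP-D3(BJ)/def2-SVP, a shift of +3.9 kcal/mol.

Among the 345 steps counted for this class, the shift has its median at +3.9 kcal/mol; +3.3 kcal/mol to +5.6 kcal/mol holds eight of ten; this step is among those counted and lies inside that span.

With a further step of this class in hand, the estimate of the reaction energy at B3LYP-D3(BJ)/def2-SVP is the value at B3LYP/def2-SVP plus 3.9 kcal/mol, give or take 1.7 kcal/mol (how far the span above reaches from its median); the margin tells how well the one level can stand in for the other in this class, not how accurate either is.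

On this step -34.8 kcal/mol plus 3.9 kcal/mol gives -30.9 kcal/mol, which is the value computed at B3LYP-D3(BJ)/def2-SVP to the tenth.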